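Which bonds change when this propargyl sulfinate becomes an allenyl sulfone, and what does the calculation make of the step?

Start with the groups on and next to the reacting atoms in the drawing: `C[S@@:4](=O)[O:3][CH2:9][C:7]#[C:6]CC#N>>C[S@@:4](=O)(=[O:3])[C:6](CC#N)=[C:7]=[CH2:9]`. The step drawn here, read from left to right, is a [2,3] rearrangement of a propargyl sulfinate to an allenyl sulfone. On the left, S4 carries a methyl group, a doubly bonded oxygen and a singly bonded oxygen, O3. O3 links the sulfur to the methylene carbon C9, and C9 stands on C7, one end of the alkyne. The other alkyne carbon, C6, carries a cyanomethyl group. On the right, C6 is bonded to the sulfur, which bears two doubly bonded oxygens and the methyl group, and C6, C7 and C9 make up the allene, with C9 as its terminal methylene. The new bond is C6-S4, and C9-O3 breaks. O3-S4 rises to a double bond, C7-C9 rises to a double bond, and the triple bond C6-C7 becomes a double bond. At the saddle point the reacting atoms S4, O3, C9, C7 and C6 form a ring of five atoms.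

The structures are the gas-phase ones throughout, and a solvent model is laid on them in single-point calculations; all barriers rest on electronic energies from B3LYP-D3(BJ)/def2-SVP; barriers are heights above the reactant at its lowest located minimum. This step has a barrier of 30.0 kcal/mol in the gas phase and one of 29.8 kcal/mol in a conductor-like polarizable continuum model of acetonitrile, and the shift is -0.2 kcal/mol. With 79 steps of this class counted, this change of medium moves the barrier by -1.9 kcal/mol in the median; -3.1 kcal/mol to -1.3 kcal/mol covers eight of ten steps; this step belongs to those counted and lies above that span. Turning to a further step of this class, the estimate of the barrier in the conductor-like model of acetonitrile is the value in the gas phase less 1.9 kcal/mol, plus or minus 1.2 kcal/mol (so far does the span reach from its median); the margin tells how well the one medium's barrier can stand in for the other's, nothing on the continuum model's accuracy; at 1.2 kcal/mol the margin is over half of the median's 1.9 kcal/mol: the rule says which way the barrier shifts rather than how far. Carried out on this step, the rule gives 30.0 kcal/mol less 1.9 kcal/mol, that is 28.1 kcal/mol; the calculation in the conductor-like model of acetonitrile gives 29.8 kcal/mol; the two lie 1.7 kcal/mol apart, outside the margin; with nothing taken off the gap would be 0.2 kcal/mol: on this step the rule does worse than leaving the barrier as it is. A basis as small as def2-SVP describes oxidised sulfur poorly. This step's gas-phase barrier is better taken from ωB97M-V/def2-TZVP, which on the same geometries gives 24.4 kcal/mol.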